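A: The step as drawn: `C=C1CCC(c2cc([CH:5]=[O:4])c(cc2)O)CC1.N1=C2CCCN2[C:3]N1c1ccccc1.CO>>c1(ccccc1)-[n+]1nc2CCCn2[c:3]1[C@@H:5](c1cc(C2CCC(=C)CC2)ccc1O)[O-:4].CO`. On the left, C5 is an aldehyde carbon. It bears O4 and one hydrogen, and it sits on a benzene ring. The ring carbon next to it carries a hydroxyl group, and the same ring also holds a cyclohexane ring with an exocyclic methylene group.

B: And the other partner?

A: C3 belongs to the phenyltriazolylidene. It sits between two nitrogens and carries no hydrogen as drawn. That ring is five-membered, and a second five-membered ring is fused to it through one of those nitrogens. The other nitrogen beside C3 bears the phenyl group. Methanol stands on both sides of the arrow.

B: What has to change?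

A: C5-C3 forms, and C5-O4 falls to a single bond. In the product as drawn, O4 carries a negative charge and the nitrogen with the phenyl group a positive one. In kind, the step is an addition of an N-heterocyclic carbene to an aldehyde, with methanol beside the oxygen.

B: How close are C5 and C3 at the saddle point?

A: The computed structure shows C5-C3 measuring 2.08 Å at the saddle point. For comparison, the computation shows a C5-C3 separation of 1.53 Å at the end of the path.

B: And how much of the double bond between C5 and O4 remains at the saddle point, beside the new bond?

A: GFN2-xTB provided the bond orders, of Wiberg's kind. The computation yields a C5-C3 bond order of 0.37 in the transition state, alongside a C5-O4 bond order of 1.51.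

B: How large is the barrier?

A: The source of both geometries and energies is the neural network potential OrbMol v2. The potential imitates ωB97M-V with def2-TZVPD. A small network trained on like steps at the potential's target DFT level corrected the electronic energies. Counting starts at the reactant-side minimum, with gas-phase free energy (298 K and 1 atm, low modes treated after Grimme); at the start of the path the molecules form a single complex. The computation finds a barrier of 8.0 kcal/mol. One arrangement and conformer of the partners was followed, and a lower one is not ruled out.

B: And the energy balance of the step?

A: Computed for this step is a reaction energy that comes to -2.2 kcal/mol from one end of the path to the other, where the products remain together as one complex. A hydrogen bond that is not drawn joins a hydroxyl hydrogen to O4 at all three points. A hydrogen bond that is not drawn joins a hydroxyl hydrogen of the methanol to O4 at all three points. The correction enters the electronic energy only, and the thermal terms are the potential's own.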